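To make in `COC(=O)[CH:2]=[N+:5]=[N-:8].C/[CH:3]=[N:6]/C>>COC(=O)[C@@H:2]1[N:5]=[N:8][N:6](C)[C@H:3]1C`: C2-C3 and N8-N6, two new bonds. As drawn, from left to right, this step is a 1,3-dipolar cycloaddition of a diazo compound to an imine. Nothing on the list breaks outright. C2-N5 drops to a single bond, and C3-N6 drops to a single bond. N5-N8 is drawn double on both sides of the arrow.

Now the partners, as drawn. The left one is methyl diazoacetate. C2 is its diazo carbon: it carries one hydrogen and the methyl ester group, and it is double-bonded to N5. N5 is the middle nitrogen of the diazo unit and bears the formal plus charge. N8 is the terminal nitrogen and bears the formal minus charge.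

The right one is the imine of acetaldehyde and methylamine. C3 is the imine carbon, with one hydrogen and a methyl group. N6 is the imine nitrogen, with a methyl group of its own. The two methyl groups are drawn trans across C3-N6.

Pairing the ends: diazo carbon C2 goes with imine carbon C3, and terminal nitrogen N8 goes with imine nitrogen N6. At the saddle point the reacting atoms form a ring of five atoms, with the ester carbonyl group s-trans to C2-N5.

New in the product is a five-membered ring of two carbons and three nitrogens, with no formal charge left on any atom. C2 now bears its hydrogen, the ester group, N5 and C3. C3 bears its hydrogen, its methyl group, C2 and N6. N6 bears its methyl group, C3 and N8. C2 and C3 are both drawn as stereocentres.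

B3LYP-D3(BJ)/def2-SVP, gas phase, for energies, geometries and harmonic frequencies alike; in this class two molecules meet at the saddle point, and both barriers count from the separated molecules. The energy that vibrations keep at absolute zero, the zero-point energy, differs between starting point and saddle point: that difference is added. This reaction's barrier: 20.4 kcal/mol in electronic energy, 22.0 kcal/mol with zero-point energy; the correction is +1.6 kcal/mol. Four in five of 54 counted reactions of the class show a correction from +1.2 kcal/mol to +2.1 kcal/mol, median +1.7 kcal/mol. Among these reactions a correction of +1.7 kcal/mol brought the electronic barrier to the one with zero-point energy, within a margin of 0.5 kcal/mol, in at least four cases in five. 20.4 kcal/mol plus 1.7 kcal/mol makes 22.1 kcal/mol; computed: 22.0 kcal/mol; the gap, 0.1 kcal/mol, lies inside the margin.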